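I read a scheme by what hangs on the atoms that react, so that comes first. In `C[C:6](C)=[N+:8]=[N-:4]`, C6 carries two methyl groups and is joined to N8, and N8 is joined to the end nitrogen, N4. In `COC(=O)O[CH:9]=[C:2](C)C`, C9 carries one hydrogen and the oxygen of the carbonate group, and C2, the other carbon of the double bond, carries two methyl groups. C6 and C2 carry no hydrogen, so each of these carbons ends up joined to four other carbon or nitrogen atoms.

The full change, as drawn, is `C[C:6](C)=[N+:8]=[N-:4].COC(=O)O[CH:9]=[C:2](C)C>>COC(=O)O[CH:9]1[C:6](C)(C)[N:8]=[N:4][C:2]1(C)C`. As drawn, from left to right, this step is a 1,3-dipolar cycloaddition of a diazo compound to an alkene.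

Two bonds form: C6-C9 and N4-C2. The diazo carbon C6 goes to C9, the carbon with the oxygen on it, and the end nitrogen N4 goes to C2, the carbon with the two methyl groups. C9-C2 drops to a single bond and C6-N8 drops to a single bond. The drawn product has a ring of five atoms, running C9, C6, N8, N4, C2 and back to C9. The formal charges on N8 and N4 are gone from it, C9 keeps its hydrogen and its carbonate group, and every atom of both starting molecules is still there.

Now to the path: what follows is electronic energy at B3LYP-D3(BJ)/def2-SVP in the gas phase, with each barrier counted from the complex of the two partners, wherever nothing else is named. Bond orders are Wiberg bond orders in the IAO basis. The atoms to watch are C6 and C9 on one side and N4 and C2 on the other. 4% of the way along the stretch of the path in which the bonds change, the electronic energy at B3LYP-D3(BJ)/def2-SVP in the gas phase lies 9.7 kcal/mol above the complex of the two partners; C6-C9 measures 2.64 Å (bond order 0.06), N4-C2 measures 2.57 Å (0.06).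

Where does the transition state lie? The transition state lies at 37% of the stretch of the path in which the bonds change. How high does it stand? The calculation puts the climb at a barrier of 18.1 kcal/mol above the complex of the two partners, in electronic energy at B3LYP-D3(BJ)/def2-SVP in the gas phase. Beside that number stands a barrier of 18.9 kcal/mol above the complex of the two partners, in electronic energy at ωB97M-V/def2-TZVP//B3LYP-D3(BJ)/def2-SVP in the gas phase. How far have the bond changes come at that point? Judged by how far the bond changes have come at the transition state, 32% on average (under 40% early, over 60% late), the transition state is early; the per cent of the stretch says where it lies on the way, which is another measure. The path runs in one stage.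

Back to the same atoms, C6, C9, N4 and C2. 100% of the way along the stretch of the path in which the bonds change, the electronic energy at B3LYP-D3(BJ)/def2-SVP in the gas phase lies 20.2 kcal/mol below the complex of the two partners; C6-C9 measures 1.64 Å (bond order 0.92), N4-C2 measures 1.62 Å (0.88). The point at 100% of that stretch is not the path's end: its energy stands 6.6 kcal/mol above the minimum at the product end of the path. The calculation finds a reaction energy that comes to -26.8 kcal/mol between the minima at the two ends of the path, in electronic energy at B3LYP-D3(BJ)/def2-SVP in the gas phase. B3LYP-D3(BJ)/def2-SVP puts this step's reaction energy too high: on the same geometries ωB97M-V/def2-TZVP gives -37.8 kcal/mol.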